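`[N-:8]=[N+:6]=[O:3].CC(=O)N(C)[CH:4]=[CH2:7]`

Study notes, nitrous oxide step. C4 carries the amide nitrogen, which itself bears a methyl group and an acetyl group; C7 is the unsubstituted methylene end of the same double bond. On the other partner, O3 and N8 are the two ends of the chain, with N6 in the middle. The step as drawn: `[N-:8]=[N+:6]=[O:3].CC(=O)N(C)[CH:4]=[CH2:7]>>CC(=O)N(C)[C@@H:4]1[N:8]=[N:6][O:3][CH2:7]1`. The step drawn here, read from left to right, is a 1,3-dipolar cycloaddition of nitrous oxide to an alkene. Reading the drawing, O3-C7 and N8-C4 are the two new bonds, and the product is a ring of five atoms.

The forecaster reasoned that the stable, linear nitrous oxide would be a reluctant partner and that bending it toward the cyclic geometry would demand distortion energy. It thought the amide nitrogen would push electron density through the double bond onto C7. It assumed the acetyl group would temper that donation, so the barrier should lie below that of an unactivated alkene. For the reaction energy, the forecaster expected that turning a carbon-carbon pi bond and the weak pi system of nitrous oxide into two single bonds would release energy. It reasoned that a fragile product with a weak nitrogen-oxygen linkage would trim that gain.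

Now for the height of the saddle point. For everything that comes, the level is ωB97M-V/def2-TZVP//B3LYP-D3(BJ)/def2-SVP in the gas phase, the energies are given in electronic energy and a barrier is counted from the separated molecules, unless something else is named. The calculation gives a barrier of 32.4 kcal/mol at ωB97M-V/def2-TZVP//B3LYP-D3(BJ)/def2-SVP in the gas phase, in electronic energy, above the separated molecules. As for that height, the blind forecast of 26.0 kcal/mol for the barrier in electronic energy above the separated molecules at ωB97M-V/def2-TZVP//B3LYP-D3(BJ)/def2-SVP in the gas phase was 6.4 kcal/mol too low.

Next, the kind of energy, starting from this electronic value. Zero-point energy enters first: the step has a barrier of 33.4 kcal/mol at ωB97M-V/def2-TZVP//B3LYP-D3(BJ)/def2-SVP in the gas phase, in electronic energy with zero-point energy, above the separated molecules. Enthalpy comes next, at a barrier of 32.5 kcal/mol at ωB97M-V/def2-TZVP//B3LYP-D3(BJ)/def2-SVP in the gas phase, in enthalpy, above the separated molecules. In free energy the climb comes out as a barrier of 44.2 kcal/mol at ωB97M-V/def2-TZVP//B3LYP-D3(BJ)/def2-SVP in the gas phase, in free energy (harmonic, 1 atm), above the separated molecules. A further treatment of the soft vibrations puts each vibration's entropy between that of a harmonic oscillator and that of a free rotor, and the softer the vibration, the closer to the rotor, while every other term stays harmonic. Treated that way, the step has a barrier of 44.6 kcal/mol at ωB97M-V/def2-TZVP//B3LYP-D3(BJ)/def2-SVP in the gas phase, in free energy (low modes after Grimme, 1 atm), above the separated molecules. The standard state comes last, with a barrier of 42.3 kcal/mol at ωB97M-V/def2-TZVP//B3LYP-D3(BJ)/def2-SVP in the gas phase, in free energy (harmonic, 1 M), above the separated molecules and a barrier of 42.7 kcal/mol at ωB97M-V/def2-TZVP//B3LYP-D3(BJ)/def2-SVP in the gas phase, in free energy (low modes after Grimme, 1 M), above the separated molecules.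

Then the start of the count. Separated molecules are one starting point; the complex that the two partners form is the other. From the complex the calculation has a barrier of 35.8 kcal/mol at ωB97M-V/def2-TZVP//B3LYP-D3(BJ)/def2-SVP in the gas phase, in electronic energy, above the complex of the two partners. In free energy that start gives a barrier of 38.8 kcal/mol at ωB97M-V/def2-TZVP//B3LYP-D3(BJ)/def2-SVP in the gas phase, in free energy (harmonic, 1 atm), above the complex of the two partners. Counted from the complex of the two partners the barrier in electronic energy at B3LYP-D3(BJ)/def2-SVP in the gas phase is 4.8 kcal/mol higher than counted from the separated molecules. Keep basis-set superposition in mind: with a double-zeta basis, partners that sit close use each other's basis functions, so the complex and the saddle point both come out a few kcal/mol too low relative to the separated molecules.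

Last, where the step leads. The step shows a reaction energy of -7.4 kcal/mol at ωB97M-V/def2-TZVP//B3LYP-D3(BJ)/def2-SVP in the gas phase, in electronic energy, between the separate, relaxed molecules of the two sides. The path shows a reaction energy of -3.0 kcal/mol at ωB97M-V/def2-TZVP//B3LYP-D3(BJ)/def2-SVP in the gas phase, in electronic energy, between the minima at the two ends of the path. The path also shows a reaction energy of 3.7 kcal/mol at B3LYP-D3(BJ)/def2-SVP in the gas phase, in electronic energy, between the minima at the two ends of the path. The blind forecast of -25.0 kcal/mol for the reaction energy in electronic energy between the separate, relaxed molecules of the two sides at ωB97M-V/def2-TZVP//B3LYP-D3(BJ)/def2-SVP in the gas phase was 17.6 kcal/mol too low.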